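`N[NH:7][N:1](O)[CH2:8][CH:4]=O`

Note to self, read off the drawing. A hydroxyl group sits on N1, an amino group sits on its neighbour N7, and the aldehyde carbon C4 stands one methylene away from N1: `N[NH:7][N:1](O)[CH2:8][CH:4]=O>>O[N:1]=[CH2:8].N[NH:7][CH:4]=O`. The steps of its class are taken from two public data sets and computed anew: those in which the same pattern of bonds between the same elements forms, breaks and changes in order.

Start with the reactant, an open chain with no ring as drawn. Three nitrogens stand in a row: the terminal amino nitrogen, then N7, then N1. N7 bears one hydrogen. N1 bears none; its three bonds go to N7, to the hydroxyl oxygen and to C8. C8 is the methylene carbon, with two hydrogens, and it links N1 to C4. C4 is the aldehyde carbon, with its own hydrogen and its double bond to oxygen. The reacting atoms are N7, N1, C8 and C4, in that order along the chain: N7 and C4 are the two ends of this stretch, with N1 and C8 between them.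

Now the changes. N1-N7 breaks. C8-C4 breaks. N7-C4 forms, joining the two ends of the stretch. C8-N1 rises to a double bond. At the saddle point N1, N7, C4 and C8 form a ring of four atoms. No hydrogen changes its atom, and the hydroxyl group, the terminal amino group and the carbon-oxygen double bond at C4 are untouched. Two molecules leave the step: `[CH2:8]=[N:1]O`, the oxime of formaldehyde, with N1 and C8 now doubly bonded, and `N[NH:7][CH:4]=O`, a hydrazine whose N7 now bears a formyl group.

The geometries come from B3LYP-D3(BJ)/def2-SVP; the barriers, electronic energies in the gas phase, count from the minimum at the reactant end of the path. This step's barrier reads 58.2 kcal/mol at M06-2X/def2-TZVP and 56.9 kcal/mol at ωB97M-V/def2-TZVP, a move by -1.3 kcal/mol. For that change the class's median is -1.0 kcal/mol over 48 steps computed alike; eight of ten lie between -1.9 kcal/mol and 0.0 kcal/mol; this step lies inside that span. Add the class's median to a barrier at M06-2X/def2-TZVP: in eight of ten or more of these steps the sum lay within 1.0 kcal/mol of the barrier at ωB97M-V/def2-TZVP; on a next step of the class allow for as much. This step's own sum, 57.2 kcal/mol, misses its barrier at ωB97M-V/def2-TZVP by 0.3 kcal/mol: within the allowance; taken as it is, the barrier at M06-2X/def2-TZVP misses that at ωB97M-V/def2-TZVP by 1.3 kcal/mol; this step is one of the 48 steps counted.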